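On seeing `C=C(N)/C(O)=C\O` set beside `[NH2+]=[C-]C/C(O)=C\O`, the forecaster thought of a shift of a carbon substituent from one end of a carbon-carbon double bond to the other. The drawn structures allow that reading. In the labelled reaction `O/C=[C:3](/O)[C:2](=[CH2:5])[NH2:8]>>O/C=[C:3](/O)[CH2:5][C-:2]=[NH2+:8]`, C3 carries a hydroxyl group and is joined by a double bond to a further carbon that also bears a hydroxyl group. In the reactant C3 is bonded to C2, and C2 holds both the amino nitrogen N8 and the terminal methylene carbon C5. In the product C3 is attached to C5, and C2 is left with two neighbours only, C5 and N8, drawn with a formal negative charge on carbon and a formal positive charge on nitrogen. C3-C5 forms. C3-C2 breaks. The three reacting carbons C2, C3 and C5 make up a ring of three atoms at the transition state.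

The forecaster reasoned that the step would give up a conjugated alkene and create a divalent carbon. It reasoned that the amino group would stabilise this carbon and that the double bond of the migrating group would help to spread charge in the bridged arrangement. The forecaster held that the step should cost much energy all the same. It thought that the reverse shift would be easy, so the forward barrier should be the energy cost of the reaction plus an intrinsic part on top. For the geometry the forecaster pictured C3 bridging C2 and C5 and partly bonded to both. The forecaster argued that a transition state of so costly a step should look like the product. The old bond of C3 was therefore expected to be stretched beyond a normal single bond, and the new one was expected to be the shorter of the two yet still incomplete. The forecaster concluded that the transition state would be late.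

The geometry comes before the energy. The saddle point located by the calculation has a single imaginary frequency of 468i cm-1, and its ring shows 1.81 Å for C3-C5 and 1.54 Å for C3-C2 at the transition state. For reference, the calculation gives C3-C2 measuring 1.47 Å at the reactant end of the path, and for the new bond C3-C5 measuring 1.52 Å at the product end of the path. The motion along the imaginary mode can be divided between the two bonds: of the stretching of the two forming and breaking bonds in the imaginary mode, C3-C5 makes up 99%.

How far has each bond changed at this point? A convention is needed for that question: the bond orders are of Wiberg's kind, in the IAO basis and the charges are IAO charges, at B3LYP-D3(BJ)/def2-SVP. The calculation gives C3-C5 with a bond order of 0.50 at the transition state and C3-C2 with a bond order of 0.84. Expressed as progress, C3-C5 stands at 50% of its change in bond order, and C3-C2 stands at 22% of its change in bond order. As for the sequence, at the transition state, C3-C2 is less advanced than C3-C5. The two bonds that stay in place also have their values, C2-N8 with a bond order of 1.05 at the transition state and C2-C5 with a bond order of 1.35. The charge on the carbon that is being left is given as 0.09 e on C2 at the reactant end of the path and -0.18 e on C2 at the transition state. For the pair of forming and breaking bonds, on average the two forming and breaking bonds stand at 36% of their change in bond order.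

The energies need their own convention: unless something else is named, an energy here is an electronic energy at ωB97M-V/def2-TZVP on geometries from B3LYP-D3(BJ)/def2-SVP in the gas phase, and a barrier is counted from the minimum at the reactant end of the path. For the step as a whole the calculation gives a reaction energy of 35.7 kcal/mol in electronic energy between the minima at the two ends of the path at ωB97M-V/def2-TZVP//B3LYP-D3(BJ)/def2-SVP in the gas phase. For the climb to the saddle point it gives a barrier of 59.5 kcal/mol in electronic energy above the minimum at the reactant end of the path at ωB97M-V/def2-TZVP//B3LYP-D3(BJ)/def2-SVP in the gas phase.

The guesses can now be taken one at a time. On the energy, the blind forecast of 62.0 kcal/mol for the barrier in electronic energy above the minimum at the reactant end of the path at ωB97M-V/def2-TZVP//B3LYP-D3(BJ)/def2-SVP in the gas phase came out 2.5 kcal/mol too high. On the new bond, the blind forecast of 1.88 Å for C3-C5 at the transition state came out 0.07 Å too long, which counts as a hit. On the old bond, the forecast of 2.05 Å for C3-C2 came out 0.51 Å too long. On the place of the saddle point along the path, the blind forecast that the transition state would be late does not hold: this is an early transition state.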